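How high is the barrier for this ring to leave its chair? Start from the drawing.

`C[O:8][C@H:10]1[O:3][C@H:1]([CH2:4]O)[C@H:9]([S:6]c2ncccc2O)[C@@H:5]([OH:11])[C@@H:7]1[OH:2]`

A methoxy group sits on C10, hydroxyl groups on C7 and C5, a hydroxymethyl group on C1, and on C9 a sulfur, S6, that links the ring to a hydroxypyridine. The moving part is C10-C7-C5-C9-C1-O3, all of the ring's atoms, with O3 bonded back to C10. What happens here is a tetrahydropyran ring moving out of its chair. In the chair, O8 on C10 is equatorial, O2 on C7 is equatorial, O11 on C5 is equatorial, S6 on C9 is equatorial and C4 on C1 is axial. The path starts from this chair, which need not be the lower one. The origin of both energies and geometries is OrbMol v2, a neural network potential.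

The forecaster, given only the drawing and the motion, began from a bare carbocyclic ring, whose torsions must approach eclipsing as it leaves the chair, and took a little off because O3 carries no hydrogens to eclipse and its bonds to carbon bend easily. The axial C4 was judged to give the start some strain through contacts with axial hydrogens on its face, strain that flattening would release. Against that, the forecaster reckoned, O2, O11 and S6 had to pass one another while eclipsing (a mistake, since trans-diequatorial neighbours move apart as the ring flattens), and the bulky arylthio group on C9, flanked by C4 and O11, added further cost. The weak hydrogen bonds among the hydroxyls were seen to distort in the gas phase, while O8 moving toward a pseudo-axial position offered a small gain near the transition region. The pyridinol's internal hydrogen bond was left out of the account as untouched. These effects were thought to nearly cancel, leaving the barrier slightly below the carbocyclic value.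

Energies are gas-phase electronic energy, counted from the starting minimum, except where stated. The calculation yields a saddle point 5.4 kcal/mol above the start in electronic energy and a free energy barrier of 5.8 kcal/mol at 298 K (low modes treated after Grimme). One starting conformer lies behind the barrier. The forecast of 9.5 kcal/mol for the barrier in electronic energy ended up 4.1 kcal/mol too high. The potential imitates ωB97M-V/def2-TZVPD.

Turn now to the far end of the path. From the chair the ring goes over to a twist-boat. The ring's puckering amplitude moves from 0.58 Å through 0.57 Å at the saddle point to 0.78 Å. The end minus the start comes to 0.8 kcal/mol in electronic energy, and the two count as level. In free energy at 298 K the end lies at 1.0 kcal/mol against the start. This is the first leg of a ring inversion; the way on to the other chair was not computed.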